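Start with the groups around the reacting atoms in the step as drawn: `CC(C)O[C:2]1=[CH:7][CH2:9][S:4](=O)(=O)[CH2:6]1>>CC(C)O[C:2]([CH:7]=[CH2:9])=[CH2:6].O=[S:4]=O`. As drawn, from left to right, this step is a cheletropic loss of sulfur dioxide from a 3-sulfolene to a diene.

The reactant is a five-membered ring of one sulfur and four carbons. S4 is a sulfone sulfur: it carries two doubly bonded oxygens, and its two ring neighbours are the methylene carbons C6 and C9. The one carbon-carbon double bond of the ring runs between C2 and C7. C2 is the substituted end of that alkene and carries an isopropyl ether oxygen, which makes the reactant an enol ether as well as a sulfone. C7, the other alkene carbon, carries a single hydrogen and is joined to C9. C2 is also joined to C6. Going round the ring, the carbon with the ether oxygen stands one carbon away from sulfur on one side and two carbons away on the other. The isopropyl group takes no part in the change: none of its bonds is touched, and the bond from C2 to the ether oxygen stays as it is.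

Two bonds break, C9-S4 and C6-S4, and S4 departs with its two oxygens as sulfur dioxide. C9-C7 rises to a double bond, C2-C6 rises to a double bond, and C7-C2 drops to a single bond. The ring is gone: what remains is an open-chain diene with C6 and C9 as its two methylene ends and the ether oxygen still on C2.

Geometries from B3LYP-D3(BJ)/def2-SVP; on them electronic energies in the gas phase, barriers from the reactant at its lowest located minimum. From M06-2X/def2-TZVP to ωB97M-V/def2-TZVP this step's barrier goes from 31.3 kcal/mol to 33.0 kcal/mol: by +1.7 kcal/mol. The 477 steps of its class computed alike show +2.1 kcal/mol in the median for that change, eight of ten between +1.7 kcal/mol and +2.7 kcal/mol: this step lies at the lower edge of that span. In eight of ten or more of these steps the class's median, added to the barrier at M06-2X/def2-TZVP, gave the barrier at ωB97M-V/def2-TZVP to within 0.6 kcal/mol: on a next step of the class computed alike allow for that much. This step's own sum, 33.4 kcal/mol, misses its barrier at ωB97M-V/def2-TZVP by 0.4 kcal/mol: within the allowance.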